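At the reactant end of the path, before any bond has started to change, the step as drawn is `CC(=O)c1ccc([C@H:8]2[CH:4]=[CH:6][CH2:7]2)cc1>>CC(=O)c1ccc(/[CH:8]=[CH:4]/[CH:6]=[CH2:7])cc1`.

As drawn, from left to right, this step is an electrocyclic ring opening of a cyclobutene.

What is the starting molecule? It is a four-membered carbon ring with one double bond, attached through one of its saturated carbons to a benzene ring. The benzene ring carries an acetyl group para to that attachment. The ring atoms are C8, C4, C6 and C7, linked in that order and back to C8. C4 and C6 are the two ends of the ring's double bond. C8 and C7 are its two saturated carbons, joined to each other by a single bond.

What does each reacting atom carry? C8 carries the benzene ring and one hydrogen, and it is the one stereocentre of the molecule. C4 and C6 carry one hydrogen each. C7 is a methylene carbon with two hydrogens. The acetyl group stands on none of these atoms: the benzene ring lies between it and C8.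

Which bonds change? C8-C7 breaks, so the ring opens. C8-C4 rises to a double bond. C6-C7 rises to a double bond. C4-C6 drops to a single bond. The four atoms stay linked in a chain that runs C8, C4, C6, C7.

What is the product? It is an isomer of the reactant: an open chain of four carbons with double bonds at C8-C4 and C6-C7, and the single bond C4-C6 between them. C7 is now a methylene end of the chain. C8, at the other end, still carries the benzene ring and its hydrogen, and it is a stereocentre no longer. The double bond between C8 and C4 is drawn E, with the benzene ring and C6 on opposite sides.

What stays as drawn? The benzene ring, the acetyl group and the bond that ties the benzene ring to C8 appear alike on both sides of the arrow. Every hydrogen stays on its carbon.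

At B3LYP-D3(BJ)/def2-SVP in the gas phase: electronic energies, counted from the minimum at the reactant end of the path; a bond's progress is the share made of its change in Wiberg bond order between the path's two ends. The barrier comes to 27.5 kcal/mol, the reaction energy to -13.7 kcal/mol. The saddle point in numbers: C8-C7 2.15 Å (bond order 0.57).

There the breaking bond has come 45% of its way; in its class, 210 steps computed alike, the median is 45% and eight of ten lie between 41% and 49%: this step lies inside that span. Of these steps the half with a reaction energy of -9.5 kcal/mol or under has its saddle points at a median of 46%, the other half at 43%: 3 points apart, the more downhill half the further along, but step by step no tie bears it out (a correlation of +0.08 between reaction energy and progress): in this class the two halves do not part clearly; this step is of the more downhill half. Its class beside two others computed alike, in the order of their median reaction energies; each gives that median and the median of how far the bonds have come at the saddle points: 233 steps of the kind a 1,3-dipolar cycloaddition of a diazo compound to an alkyne: -44.0 kcal/mol, 27%; 165 steps of the kind a hetero-Diels-Alder reaction of a heterodiene with an alkene: -29.0 kcal/mol, 35%; this step's own class, 210 steps: -9.5 kcal/mol, 45%. Eight of ten or more of the steps of this step's class keep within 4 points of its median; allow for as much on a next step of the class.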